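In `N#CC[C:5]#[N+:2][S-:9]`, C5 carries a cyanomethyl group, a methylene that bears a cyano group, and is triply bonded to N2. N2 bears the formal positive charge and is bonded in turn to S9, which bears the formal negative charge and has no other neighbour. C5 and S9 are thus the two ends of a chain of three atoms. In `CC[CH:1]=[C:7](C)C`, a carbon-carbon double bond joins C1 to C7. C1 bears an ethyl group and one hydrogen, and C7 bears two methyl groups. The two ends of the chain and the two ends of the double bond are the sites to watch.

The reaction as drawn is `N#CC[C:5]#[N+:2][S-:9].CC[CH:1]=[C:7](C)C>>CC[C@@H:1]1[C:5](CC#N)=[N:2][S:9][C:7]1(C)C`. It pairs C5 with C1 and S9 with C7. The C5-C1 bond forms and the S9-C7 bond forms in the same step, so two new bonds link the two molecules. Along the way, C5-N2 drops to a double bond and C1-C7 drops to a single bond. The product `CC[C@@H:1]1[C:5](CC#N)=[N:2][S:9][C:7]1(C)C` is drawn with no formal charges. Its ring holds five atoms, in the order C1, C5, N2, S9, C7. C5 keeps the cyanomethyl group, C7 keeps both methyl groups, and C1 keeps the ethyl group and its hydrogen. C1 is a stereocentre in the product as drawn. What remains is the height of the saddle point that separates these structures, a question the drawn formulae leave open.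

Each number in a solvent rests on single points at the gas-phase geometries, in electronic energy at B3LYP-D3(BJ)/def2-SVP, and is set against the gas phase; the barrier is counted from the complex of the two partners; up to 0.5 kcal/mol counts as about the same. For the addition across C1 and C7, the calculation gives a barrier of 13.3 kcal/mol in the gas phase. S9 stays bonded to N2 on both sides of the reaction as drawn. Acetonitrile leaves the barrier unchanged to the tenth of a kcal/mol in the conductor-like model and raises it by 0.7 kcal/mol in SMD: the first counts as about the same as in the gas phase. The methylene of the cyanomethyl group stands between C5 and the cyano group on both sides of the reaction. Toluene leaves the barrier unchanged to the tenth of a kcal/mol in the conductor-like model and raises it by 0.7 kcal/mol in SMD: the first counts as about the same as in the gas phase. The ethyl group on C1 stands unchanged in the product as drawn. Acetonitrile and toluene leave the barrier about where the other does, 0.0 kcal/mol apart, both in the conductor-like model. Charges are IAO charges. The labelled atoms are C1 and C7 of the double bond and C5, N2 and S9 of the chain: the C5-C1 and S9-C7 bonds form at them, C5-N2 drops to a double bond, and C1-C7 drops to a single bond. Signs aside, the labelled atoms bear about as much charge at the transition state as at the reactant end of the path. Of every 100 steps computed alike whose labelled atoms bear about as much charge, signs aside, at the transition state, acetonitrile in the conductor-like model lowers the barrier in 48, leaves it about the same in 35 and raises it in 17: this step is one of the 35 with about the same barrier; in SMD acetonitrile raises this step's barrier.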